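On the board we have a five-membered ring with an acetyl group and a methyl group on the same carbon: `C[C:7](=O)[C@:6]1(C)[CH:1]=[CH:8][C:9](CC#N)=[CH:2]1>>C[C:7](=O)[C@@H:2]1[C:6](C)=[CH:1][CH:8]=[C:9]1CC#N`. Ring carbon C6 bears C7, the carbonyl carbon of the acetyl group, along with the methyl group. C1 and C2 flank C6, each with one hydrogen. C1 is double-bonded to C8, and C2 is double-bonded to C9, which carries the cyanomethyl group. Comparing the two sides, we see that C7-C2 forms and C7-C6 breaks. Around the ring, C6-C1 and C9-C8 gain double-bond character, and C2-C9 and C8-C1 drop to a single bond.

The step drawn here, read from left to right, is a [1,5]-sigmatropic shift of an acyl group around a cyclopentadiene ring.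

The forecaster expected the carbonyl carbon to take electron density from the diene into its pi system while bridging C6 and C2. That should stabilise the transition state relative to a migrating methyl group, which would have no such low-lying orbital. The forecaster thought the cyanomethyl group too remote to exert more than a small inductive effect. The forecaster concluded that the barrier should sit below that of an alkyl shift. For the reaction energy, the forecaster reasoned that the product diene would be more substituted and better stabilised. The forecaster thought the acetyl group would pay a price on leaving the quaternary carbon. The forecaster judged that the step should still run downhill on balance.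

So how high is the climb? We need a convention first. Unless something else is named, an energy here is an electronic energy at ωB97M-V/def2-TZVP on geometries from B3LYP-D3(BJ)/def2-SVP in the gas phase, and a barrier is counted from the reactant at its lowest located minimum. The climb to the saddle point comes out as a barrier of 21.7 kcal/mol in electronic energy above the reactant at its lowest located minimum at ωB97M-V/def2-TZVP//B3LYP-D3(BJ)/def2-SVP in the gas phase. The blind forecast of 22.0 kcal/mol for the barrier in electronic energy above the reactant at its lowest located minimum at ωB97M-V/def2-TZVP//B3LYP-D3(BJ)/def2-SVP in the gas phase came out 0.3 kcal/mol too high, which counts as a hit.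

Now we go through the kinds of energy. Next comes the zero-point term, with a barrier of 21.0 kcal/mol in electronic energy with zero-point energy above the reactant at its lowest located minimum at ωB97M-V/def2-TZVP//B3LYP-D3(BJ)/def2-SVP in the gas phase. For the enthalpy we write a barrier of 20.7 kcal/mol in enthalpy above the reactant at its lowest located minimum at ωB97M-V/def2-TZVP//B3LYP-D3(BJ)/def2-SVP in the gas phase. Free energy takes us to a barrier of 21.9 kcal/mol in free energy (harmonic, 1 atm) above the reactant at its lowest located minimum at ωB97M-V/def2-TZVP//B3LYP-D3(BJ)/def2-SVP in the gas phase.

The treatment of low modes after Grimme places each vibration's entropy between that of a harmonic oscillator and that of a free rotor, closer to the rotor the softer the vibration, and it leaves zero-point energy and enthalpy harmonic. With that treatment we have a barrier of 21.5 kcal/mol in free energy (low modes after Grimme, 1 atm) above the reactant at its lowest located minimum at ωB97M-V/def2-TZVP//B3LYP-D3(BJ)/def2-SVP in the gas phase. Changing the standard state gives a barrier of 21.9 kcal/mol in free energy (harmonic, 1 M) above the reactant at its lowest located minimum at ωB97M-V/def2-TZVP//B3LYP-D3(BJ)/def2-SVP in the gas phase. The same change with the Grimme treatment gives a barrier of 21.5 kcal/mol in free energy (low modes after Grimme, 1 M) above the reactant at its lowest located minimum at ωB97M-V/def2-TZVP//B3LYP-D3(BJ)/def2-SVP in the gas phase.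

From where do we count? The minimum at the reactant end of the path is a starting point of its own, and from it we have a barrier of 21.2 kcal/mol in electronic energy above the minimum at the reactant end of the path at ωB97M-V/def2-TZVP//B3LYP-D3(BJ)/def2-SVP in the gas phase.

Where does the step lead? The calculation finds a reaction energy in electronic energy between the minima at the two ends of the path at ωB97M-V/def2-TZVP//B3LYP-D3(BJ)/def2-SVP in the gas phase that comes to -2.2 kcal/mol. The two sides show a reaction energy in electronic energy between the separate, relaxed molecules of the two sides at ωB97M-V/def2-TZVP//B3LYP-D3(BJ)/def2-SVP in the gas phase that comes to -2.6 kcal/mol. We also note a reaction energy in electronic energy between the minima at the two ends of the path at B3LYP-D3(BJ)/def2-SVP in the gas phase that comes to -3.5 kcal/mol. The blind forecast of -4.0 kcal/mol for the reaction energy in electronic energy between the separate, relaxed molecules of the two sides at ωB97M-V/def2-TZVP//B3LYP-D3(BJ)/def2-SVP in the gas phase came out 1.4 kcal/mol too low, which counts as a hit.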